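How do I read this boron step from its structures, and how far does its barrier depend on the kind of calculation?

Start with the groups on and next to the atoms that react, in the step as drawn: `C[B:5](C)[CH2:7]/[CH:8]=[CH:2]\c1ccc(F)cc1>>C[B:5](C)[C@H:2](c1ccc(F)cc1)[CH:8]=[CH2:7]`.

The step drawn here, read from left to right, is a 1,3-borotropic shift of an allylboron compound.

In the reactant, `C[B:5](C)[CH2:7]/[CH:8]=[CH:2]\c1ccc(F)cc1`, the boron atom B5 carries two methyl groups and a three-carbon chain, which makes three bonds to carbon, and it has no formal charge. The chain begins at C7, a methylene carbon bonded to B5 on one side and to C8 on the other. C8 carries one hydrogen and is joined by a double bond to C2. C2 carries one hydrogen and an aryl group: a benzene ring of six carbons with a fluorine atom para to the carbon bonded to C2. As drawn, the double bond is cis, with C7 and the aryl group on the same side of it.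

Now compare the two sides of the arrow. Reactant and product are isomers, and no ring forms or opens in the step. The two methyl groups remain on B5, and the aryl group remains on C2. One bond forms, one breaks, and two change order. B5-C7 breaks and B5-C2 forms, so the boron atom passes from one end of the three-carbon chain to the other. C7-C8 rises to a double bond, and C8-C2 drops to a single bond.

The product, `C[B:5](C)[C@H:2](c1ccc(F)cc1)[CH:8]=[CH2:7]`, has a new terminal double bond, with C7 as its methylene end. C2 now bears B5, the aryl group and one hydrogen, and it is drawn as a stereocentre.

Geometries from B3LYP-D3(BJ)/def2-SVP; on them electronic energies in the gas phase, barriers from the reactant at its lowest located minimum.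

Between B3LYP-D3(BJ)/def2-SVP and ωB97M-V/def2-TZVP this step's barrier moves by -2.9 kcal/mol: from 16.8 kcal/mol to 13.9 kcal/mol.

Of its class 131 steps are computed alike: for them that move has a median of -1.6 kcal/mol, and eight of ten lie between -2.9 kcal/mol and -0.5 kcal/mol: this step lies at the lower edge of that span.

A next step of this class computed alike: its barrier at B3LYP-D3(BJ)/def2-SVP plus the class's median, give or take 1.3 kcal/mol, is what to expect at ωB97M-V/def2-TZVP: it held in eight of ten or more of these steps.

On this step itself 16.8 kcal/mol with the median added gives 15.2 kcal/mol, 1.3 kcal/mol from the 13.9 kcal/mol at ωB97M-V/def2-TZVP: within that allowance; without the median added the miss is 2.9 kcal/mol; this step is itself among the 131 steps counted.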